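Look at this step with me: `N[C:4]1=NO[C:7](O)([CH3:6])[O:3]1>>N/[C:4](=N/O[C:7](O)=[O:3])[CH3:6]`. On seeing these structures, the forecaster pictured a shift of the methyl group from one ring carbon to the other, pushed from one side and pulled from the other.

Read the drawing yourself. The left side has a five-membered ring of C4, a nitrogen, an oxygen, C7 and O3. C7 carries a hydroxyl group and the methyl carbon C6, while C4 carries an amino group. What must change? C6-C7 breaks, C6-C4 forms, C4-O3 breaks, and C7-O3 rises to a double bond.

Where would the push come from? The hydroxyl group on C7 should send electron density toward C7 as the methyl group departs. Losing O3 should leave C4 electron-poor, and that poverty should draw the methyl group across. The amino group and the ring nitrogen should support C4 by donation, and the forecaster reasoned that this would make the shift to C4 feasible.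

How high should such a climb be? The forecaster reasoned that a saturated methyl group would have to migrate while a strong carbon-oxygen bond would be cleaved. It also reasoned that no acid or base would be there to polarize the system. It expected a barrier above those of simple heterolytic ring openings and below that of a homolytic scission.

And the transition state? The forecaster pictured the methyl group bridging C7 and C4, with the forming C6-C4 bond still stretched. C4-O3 should be far along in breaking, since its cleavage should generate the demand at C4 that triggers the migration. The forecaster concluded that the transition state would be central.

Now to the calculation, with a word on the convention for its energies: barriers are counted from the minimum at the reactant end of the path; unless something else is named they are given in electronic energy, in the gas phase, at ωB97M-V/def2-TZVP//B3LYP-D3(BJ)/def2-SVP. How high is the climb? The calculation gives a barrier of 94.9 kcal/mol in electronic energy above the minimum at the reactant end of the path at ωB97M-V/def2-TZVP//B3LYP-D3(BJ)/def2-SVP in the gas phase. The blind forecast of 48.0 kcal/mol for the barrier in electronic energy above the minimum at the reactant end of the path at ωB97M-V/def2-TZVP//B3LYP-D3(BJ)/def2-SVP in the gas phase came out 46.9 kcal/mol too low. Next comes a reaction energy in electronic energy between the minima at the two ends of the path at ωB97M-V/def2-TZVP//B3LYP-D3(BJ)/def2-SVP in the gas phase that comes to -5.6 kcal/mol.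

What does the saddle point look like? The reacting atoms C4, C6, C7 and O3 form a ring of four atoms there. The optimised structure has a single imaginary frequency of 712i cm-1, and the path runs in one stage.

Take the new bond. The path ends with a C6-C4 distance of 1.50 Å at the product end of the path, and on the way the structure passes through a C6-C4 distance of 2.02 Å at the transition state. The forecast of 2.15 Å for C6-C4 came out 0.13 Å too long, which counts as a hit. For the methyl group's old bond, the path opens with a C6-C7 distance of 1.51 Å at the reactant end of the path and comes to a C6-C7 distance of 2.25 Å at the transition state. What about the ring bond? Here you have a C4-O3 distance of 1.35 Å at the reactant end of the path, then a C4-O3 distance of 1.46 Å at the transition state. The forecast of 2.05 Å for C4-O3 came out 0.59 Å too long.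

How far has each bond come? Fix the terms for the next numbers: charges are IAO charges and bond orders are Wiberg bond orders in the IAO basis, at B3LYP-D3(BJ)/def2-SVP. The migrating carbon carries -0.40 e on C6 at the reactant end of the path and -0.55 e on C6 at the transition state. The saddle point shows a C6-C4 bond order of 0.48 and a C6-C7 bond order of 0.28, along with a C4-O3 bond order of 0.82. C6-C4 has covered 47% of the way to its product bond order. Beside it, C6-C7 has covered 72% of the way to its product bond order, and C4-O3 has covered 22% of the way to its product bond order. The three forming and breaking bonds have made 47% of their change in bond order on average, with a synchronicity of 0.74 at the transition state. The blind forecast that the transition state would be central holds: this is a central transition state.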